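`C[C:9]#[N+:1][O-:4].CO[C:7]1=[CH:2]CCC1=O`

I start with the bonds. C9-C7 forms. O4-C2 forms. Those are the two new bonds, and nothing is drawn as broken outright.

I take the partners in turn. One is `C[C:9]#[N+:1][O-:4]`. C9 carries a methyl group and is triply bonded to N1, N1 bears the positive formal charge, and O4 bears the negative one. The other is `CO[C:7]1=[CH:2]CCC1=O`, a ring of five carbons with a ketone. C7 carries the methoxy group and stands next to the carbonyl carbon. C2 carries one hydrogen.

Now the bookkeeping. C9-N1 drops to a double bond. C7-C2 drops to a single bond. The product is `CO[C@@:7]12C(=O)CC[C@@H:2]1[O:4][N:1]=[C:9]2C`. Here C7 and C2 are shared by two rings, and both formal charges are gone.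

At the saddle point the reacting atoms C9, N1, O4, C2 and C7 form a ring of five atoms. I commit to that picture and move on.

The saddle point and the minima on both sides were optimised at B3LYP-D3(BJ)/def2-SVP in the gas phase. Every other level here is a single point on those geometries.

What is open? How high is the barrier at the geometry's own level? What does each other level give for it? Which way does each shift go, and by how much?

Before any energy I fix the convention: energies are given in electronic energy at B3LYP-D3(BJ)/def2-SVP in the gas phase, unless something else is named, and a barrier is counted from the separated molecules.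

At the geometry's own level I find a barrier in electronic energy above the separated molecules at B3LYP-D3(BJ)/def2-SVP in the gas phase that comes to 9.6 kcal/mol. The step comes with a -34.2 kcal/mol reaction energy in electronic energy between the separate, relaxed molecules of the two sides at B3LYP-D3(BJ)/def2-SVP in the gas phase.

Next I take the level whose name lacks the dispersion term. It yields a barrier in electronic energy above the separated molecules at B3LYP/def2-SVP//B3LYP-D3(BJ)/def2-SVP in the gas phase that comes to 18.8 kcal/mol. As for the shift, set against B3LYP-D3(BJ)/def2-SVP, B3LYP/def2-SVP//B3LYP-D3(BJ)/def2-SVP raises the barrier, counted from the separated molecules, by 9.2 kcal/mol, both in electronic energy in the gas phase.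

Then the other basis set. On the same geometries I get a barrier in electronic energy above the separated molecules at B3LYP-D3(BJ)/6-31G(d)//B3LYP-D3(BJ)/def2-SVP in the gas phase that comes to 8.2 kcal/mol. Here, set against B3LYP-D3(BJ)/def2-SVP, B3LYP-D3(BJ)/6-31G(d)//B3LYP-D3(BJ)/def2-SVP lowers the barrier, counted from the separated molecules, by 1.4 kcal/mol, both in electronic energy in the gas phase.

Now the other names, one after another. On those geometries the next level comes out as a barrier in electronic energy above the separated molecules at PBE0-D3(BJ)/def2-SVP//B3LYP-D3(BJ)/def2-SVP in the gas phase that comes to 9.7 kcal/mol. For its shift, set against B3LYP-D3(BJ)/def2-SVP, PBE0-D3(BJ)/def2-SVP//B3LYP-D3(BJ)/def2-SVP moves the barrier, counted from the separated molecules, by 0.1 kcal/mol, which counts as about the same, both in electronic energy in the gas phase.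

The one after that shows a barrier in electronic energy above the separated molecules at ωB97X-D/def2-SVP//B3LYP-D3(BJ)/def2-SVP in the gas phase that comes to 13.4 kcal/mol. In this case, set against B3LYP-D3(BJ)/def2-SVP, ωB97X-D/def2-SVP//B3LYP-D3(BJ)/def2-SVP raises the barrier, counted from the separated molecules, by 3.8 kcal/mol, both in electronic energy in the gas phase.

One level remains. The computed result is a barrier in electronic energy above the separated molecules at M06-2X/6-311+G(d,p)//B3LYP-D3(BJ)/def2-SVP in the gas phase that comes to 14.2 kcal/mol. Its reaction energy is a -40.0 kcal/mol reaction energy in electronic energy between the separate, relaxed molecules of the two sides at M06-2X/6-311+G(d,p)//B3LYP-D3(BJ)/def2-SVP in the gas phase. For the shift, set against B3LYP-D3(BJ)/def2-SVP, M06-2X/6-311+G(d,p)//B3LYP-D3(BJ)/def2-SVP raises the barrier, counted from the separated molecules, by 4.5 kcal/mol, both in electronic energy in the gas phase.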